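Notes to self, the step as drawn: `c1(=O)n([C@H]2[C@H](OC(=O)C)[C@H](OC(=O)c3c(C)c[c:4]([cH:3][c:8]3OC)O)[C@@H](CO)O2)ccc([nH]1)=O.[C:2](F)(F)F>>c1(n(ccc(=O)[nH]1)[C@@H]1O[C@@H]([C@H]([C@H]1OC(C)=O)OC(C1=C(C=[C:4]([C@@H:3]([C:8]1OC)[C:2](F)(F)F)O)C)=O)CO)=O`.

The forecaster thought of the trifluoromethyl radical as strongly electrophilic and pyramidal. It reasoned that such a radical would need little reorganisation before bonding. The forecaster reasoned that C3 would be among the most electron-rich ring positions because it stood ortho to both oxygen donors. It expected those two donors to outweigh the ester group, which it thought would be twisted and poorly conjugated with the ring. The forecaster argued that charge transfer from the ring to the radical should stabilise the transition state. It assumed that the single hydrogen on C3 would hinder the approach only slightly. The forecaster judged the step to be clearly exothermic, so it expected an early transition state with a long forming bond and slight pyramidalisation at C3. The forecaster pictured the large substrate attracting the incoming radical, which it thought would pull the electronic energy of the saddle point down. It concluded with one value for the barrier and one for the length of C3-C2.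

Now my own reading of the drawing. The ring is six-membered, C8 carries the methoxy group, C4 carries the hydroxy group, and C3 carries a hydrogen between them. C3-C2 forms. C8-C3 and C3-C4 drop to single bonds in the product as drawn, and C8 is drawn there as the radical carbon.

What happens here is an addition of a small carbon radical to a ring carbon of a six-membered aromatic ring.

On energies: numbers mean gas-phase electronic energy, measured from the separate molecules.

The neural network potential OrbMol v2 supplied the geometries and energies.

For the overall energy change, the calculation returns a reaction energy of -21.4 kcal/mol between the isolated, relaxed molecules of the two sides. The climb comes out as a barrier of 2.0 kcal/mol. The path was traced from one starting conformer.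

The blind forecast of 2.0 kcal/mol for the barrier turned out right to the printed digit.

Geometry now, with the two ring bonds at C3. They come as C8-C3 measuring 1.39 Å at the start of the path and C3-C4 measuring 1.39 Å at the path's start. Next come C8-C3 measuring 1.42 Å in the transition structure and C3-C4 measuring 1.42 Å at the saddle point. Then come C8-C3 measuring 1.51 Å at the path's product end and C3-C4 measuring 1.51 Å at the path's product end.

The new bond appears in the optimised structure as C3-C2 measuring 1.54 Å at the product end of the path. The same bond has C3-C2 of length 2.16 Å at the saddle point.

The forecast of 2.35 Å for C3-C2 came out 0.19 Å too long. The potential was fitted to ωB97M-V in def2-TZVPD. One shift fitted to DFT on like steps raised the energy of the separated reactants by four tenths of a kcal/mol.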